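Which bonds change in `c1c(ccc(C(=O)N(c2cc3[C@H]4CC[C@@H](c3c[c:7]2)CC4)C[CH:6]=[CH2:9])c1)C(=O)O>>[C@H]12CC[C@@H](CC2)c2c1c[c:7]1[C@@H:6](CN(c1c2)C(c1ccc(cc1)C(=O)O)=O)[CH2:9]`? C6-C7 forms, and C9-C6 turns into a single bond. No bond is drawn as breaking. What sits on the reacting atoms has to be read next. C7 is the aryl carbon with the open valence. Its ring neighbour bears the amide nitrogen, and the same benzene ring is fused to a bridged carbocycle. C6 is the inner alkene carbon, joined to C9 and to the methylene group on that nitrogen. C9 is the terminal methylene carbon, and in the product the open valence stands on it. The nitrogen also carries an aroyl group with a carboxylic acid at its para position. As drawn, the step is a closure of a five-membered ring by an aryl radical on an allyl group.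

What has to be known now is the geometry of the saddle point. How close are C6 and C7 there, and how much of the double bond remains? The transition state shows a C6-C7 length of 2.30 Å at the saddle point and a C9-C6 distance of 1.34 Å in the transition state. Those numbers mean nothing without references, and what do the same bonds measure outside the transition state? The drawn alkene comes with C9-C6 measuring 1.32 Å at the reactant end of the path. The closed structure shows a C6-C7 distance of 1.52 Å at the path's product end and a C9-C6 distance of 1.48 Å at the product end.

Distances give no height, and an energy has to be asked for separately. How high is the climb, and where does the step finish? A word on the energies: barriers start from the minimum at the start of the path, as gas-phase free energy (low modes after Grimme, 298 K, 1 atm). The neural network potential OrbMol v2 provided both energies and geometries. The calculation credits this step with a barrier that comes to 3.7 kcal/mol. For the balance of the whole step, it reports a reaction energy that comes to -33.4 kcal/mol from one end of the path to the other. The path was followed from one starting conformer. The potential was built to copy ωB97M-V in def2-TZVPD.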